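The question is how high the barrier of the step `C1COC([C@H:3]2[CH:2]=[CH:7][O:6]2)O1>>C1COC(/[CH:3]=[CH:2]/[CH:7]=[O:6])O1` is, and which kind of energy and which starting point that figure belongs to.

O6-C3 breaks, O6-C7 rises to a double bond, C2-C3 rises to a double bond, and C7-C2 drops to a single bond. The drawn reactant holds a four-membered ring and a five-membered ring, and the drawn product keeps only the five-membered one. The product is an open chain in which O6 is bound to C7 as the oxygen of an aldehyde group, and C3 still carries the ring with two oxygens. As drawn, from left to right, this step is a four-electron ring opening of a 2H-oxete.

Three questions are open. How high is the saddle point above the reactant? What becomes of that figure as one kind of energy gives way to the next? Where does the count begin?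

Energies are given in electronic energy at ωB97M-V/def2-TZVP//B3LYP-D3(BJ)/def2-SVP in the gas phase, unless something else is named, and a barrier is counted from the reactant at its lowest located minimum. The calculation finds a barrier in electronic energy above the reactant at its lowest located minimum at ωB97M-V/def2-TZVP//B3LYP-D3(BJ)/def2-SVP in the gas phase that comes to 27.6 kcal/mol.

Zero-point energy is the vibrational energy that a molecule keeps even in its lowest vibrational state. With that term in place, the step has a barrier in electronic energy with zero-point energy above the reactant at its lowest located minimum at ωB97M-V/def2-TZVP//B3LYP-D3(BJ)/def2-SVP in the gas phase that comes to 25.8 kcal/mol. Next comes a barrier in enthalpy above the reactant at its lowest located minimum at ωB97M-V/def2-TZVP//B3LYP-D3(BJ)/def2-SVP in the gas phase that comes to 25.8 kcal/mol. The step then shows a barrier in free energy (harmonic, 1 atm) above the reactant at its lowest located minimum at ωB97M-V/def2-TZVP//B3LYP-D3(BJ)/def2-SVP in the gas phase that comes to 25.5 kcal/mol. Read as a shift, going from electronic energy to free energy (harmonic, 1 atm) at B3LYP-D3(BJ)/def2-SVP in the gas phase lowers the barrier, counted from the reactant at its lowest located minimum, by 2.1 kcal/mol.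

The treatment of the low modes is the next thing to vary, and here the step has a barrier in free energy (low modes after Grimme, 1 atm) above the reactant at its lowest located minimum at ωB97M-V/def2-TZVP//B3LYP-D3(BJ)/def2-SVP in the gas phase that comes to 25.6 kcal/mol. The standard state is the last term in this sequence. With the harmonic modes it brings a barrier in free energy (harmonic, 1 M) above the reactant at its lowest located minimum at ωB97M-V/def2-TZVP//B3LYP-D3(BJ)/def2-SVP in the gas phase that comes to 25.5 kcal/mol, and with the low modes after Grimme it brings a barrier in free energy (low modes after Grimme, 1 M) above the reactant at its lowest located minimum at ωB97M-V/def2-TZVP//B3LYP-D3(BJ)/def2-SVP in the gas phase that comes to 25.6 kcal/mol.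

From where is the barrier counted? So far the zero has been the reactant at its lowest located minimum. The path has a reactant end of its own, and the minimum there is a second starting point. Here the step has a barrier in electronic energy above the minimum at the reactant end of the path at ωB97M-V/def2-TZVP//B3LYP-D3(BJ)/def2-SVP in the gas phase that comes to 27.7 kcal/mol.

Where does the step lead? The step has a reaction energy of -23.0 kcal/mol in electronic energy between the minima at the two ends of the path at ωB97M-V/def2-TZVP//B3LYP-D3(BJ)/def2-SVP in the gas phase. The step shows a reaction energy of -26.8 kcal/mol in electronic energy between the minima at the two ends of the path at B3LYP-D3(BJ)/def2-SVP in the gas phase.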